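What could a forecaster see here? Structures, the bonds that change, the level and the medium, but not one number of the calculation. The reaction as drawn is `[H]/N=[C:3]1/[CH:2](O)[C:1]1(C)[CH2:5]O>>[H]/N=[C:3]([CH2:5]O)/[C:1](C)=[CH:2]\O`.

On the left, C1, C2 and C3 form a three-membered ring. C3 carries the exocyclic imine, C2 carries a hydroxyl group, and C1 carries a methyl group and the hydroxymethyl carbon C5. On the right the ring is gone. C3 is bonded to the imine nitrogen, to C1 and to C5, while C1 and C2 are joined by a double bond, with the methyl group on C1 and the hydroxyl group on C2. Reading the two sides against each other, C5-C3 forms, C5-C1 breaks, C3-C2 breaks, and C1-C2 rises to a double bond. So two bonds break and one forms. Three things have to be known: what this costs, how far the breaking bonds are stretched at the saddle point, and where that saddle point stands between the two ends.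

The forecaster pictured an alkyl shift coupled to a ring opening. It reasoned that cutting a ring bond and a second carbon-carbon bond in one event would be expensive. It expected the new bond to be only partly formed at the saddle point. The imine on C3 was thought to take up electron density as C3 receives the migrating carbon, and that should lower the cost somewhat. The forecaster judged that the two severed bonds would outweigh this help, and it guessed a figure for the barrier on those terms.

The forecaster reasoned that C3-C2 should be stretched a long way toward cleavage, since conjugation of enol and imine could develop only once that bond was largely gone. C5-C1 was thought to be stretched less far. The forecaster concluded that both breaking bonds would stand roughly midway between bonded and separated, and that the transition state would lie centrally between reactant and product.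

Each of these claims needs its number, and the cost comes up for testing at once. The terms have to be fixed beforehand: energies are given in electronic energy at ωB97M-V/def2-TZVP//B3LYP-D3(BJ)/def2-SVP in the gas phase, unless something else is named, and a barrier is counted from the minimum at the reactant end of the path. How high is the climb, and does its height depend on the method chosen? With the saddle point and the minima on both sides kept as optimised at B3LYP-D3(BJ)/def2-SVP, the barrier in electronic energy above the minimum at the reactant end of the path in the gas phase comes to 82.7 kcal/mol at B3LYP-D3(BJ)/def2-SVP, 83.8 kcal/mol at M06-2X/def2-TZVP and 85.7 kcal/mol at ωB97M-V/def2-TZVP. The blind forecast of 52.0 kcal/mol for the barrier in electronic energy above the minimum at the reactant end of the path at ωB97M-V/def2-TZVP//B3LYP-D3(BJ)/def2-SVP in the gas phase lies 33.7 kcal/mol under the calculated value. A barrier leaves open how the two ends of the path stand to each other, so that is the next thing to ask. The whole step comes with a -36.5 kcal/mol reaction energy in electronic energy between the minima at the two ends of the path at ωB97M-V/def2-TZVP//B3LYP-D3(BJ)/def2-SVP in the gas phase.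

Now the geometry, one bond at a time. For the migrating carbon, the optimised structures have C5-C1 measuring 1.52 Å at the reactant end of the path and C5-C1 measuring 2.20 Å at the transition state. The forecast of 2.05 Å for C5-C1 is 0.15 Å shorter than the calculated value and counts as a hit. The ring side needs the same two lengths, and the calculation has C3-C2 measuring 1.47 Å at the reactant end of the path and C3-C2 measuring 1.54 Å at the transition state. The forecast of 2.25 Å for C3-C2 is 0.71 Å longer than the calculated value. What of the third bond? The path brings C5-C3 measuring 1.79 Å and C5-C3 measuring 1.52 Å at the product end of the path.

Distances alone cannot say how much bonding remains at the saddle point, and a sceptic wants that measured as well. The bond orders are of Wiberg's kind, in the IAO basis and the charges are IAO charges, at B3LYP-D3(BJ)/def2-SVP. The saddle point has C5-C1 with a bond order of 0.26 at the transition state, C3-C2 with a bond order of 0.83 and C5-C3 with a bond order of 0.55. The ring bond that stays has C1-C2 with a bond order of 1.01.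

How far has each bond travelled from where it began? C5-C1 stands at 74% of its change in bond order, while C3-C2 stands at 14% of its change in bond order. C5-C3 stands at 56% of its change in bond order, and the three forming and breaking bonds have made 48% of their change in bond order on average. Then the sequence along the path needs asking about: along the path C5-C1 changes before C3-C2, and along the path C3-C2 lags behind C5-C3. Along the path the bonds change in one stage. The last question is where the saddle point stands between the two ends. The blind forecast that the transition state would be central holds: the transition state is central.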